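A: Which bridge leaves when `N#C[C:3]1=[C:2](c2ccccc2Cl)[C@H:1]2O[C@@H:6]1[CH:4]=[CH:5]2` falls apart, the one with the two substituents or the bare one?

B: Read the structure out for me.

A: C1 and C6 are the bridgeheads, and the oxygen links them. One carbon bridge runs from C1 through C2 and C3 to C6, with the chlorophenyl ring on C2 and the cyano group on C3. The other runs from C1 through C5 and C4 to C6 and carries hydrogens alone.

B: So two carbon-carbon bonds break either way. Which ones?

A: The bare bridge is the less substituted one, the other the more substituted one. Loss of the bare bridge goes as `N#C[C:3]1=[C:2](c2ccccc2Cl)[C@H:1]2O[C@@H:6]1[CH:4]=[CH:5]2>>N#C[c:3]1[c:2](-c2ccccc2Cl)[cH:1]o[cH:6]1.[CH:5]#[CH:4]`: C1-C5 and C6-C4 break, and the products are the substituted furan `N#Cc1cocc1-c1ccccc1Cl` and acetylene `C#C`. Loss of the substituted bridge goes as `N#C[C:3]1=[C:2](c2ccccc2Cl)[C@H:1]2O[C@@H:6]1[CH:4]=[CH:5]2>>N#C[C:3]#[C:2]c1ccccc1Cl.o1[cH:1][cH:5][cH:4][cH:6]1`: C1-C2 and C6-C3 break, giving the alkyne `N#CC#Cc1ccccc1Cl` and furan `c1ccoc1`.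

B: What stays behind in each case?

A: In the first case the ring that stays holds C1, C2, C3, C6 and the oxygen, and both substituents remain on it. In the second it holds C1, C5, C4, C6 and the oxygen, and both substituents depart with the alkyne.

B: Both paths start from the same structure. Three questions, then: do the two breaking bonds part evenly, which transition state lies lower, and where does charge sit on the departing carbons?

A: Bonds come next. Charges are IAO charges and bond orders are Wiberg bond orders in the IAO basis, at B3LYP-D3(BJ)/def2-SVP. For the pair of bonds that frees furan, C1-C2 and C6-C3 are about equally far along at the transition state of the loss of more substituted bridge path.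

B: And the heights of the two transition states?

A: Energies are given in electronic energy at ωB97M-V/def2-TZVP//B3LYP-D3(BJ)/def2-SVP in the gas phase, unless something else is named, and a barrier is counted from the reactant at its lowest located minimum. In the calculation, going from the loss of more substituted bridge path to the loss of less substituted bridge path raises the barrier in electronic energy above the reactant at its lowest located minimum at ωB97M-V/def2-TZVP//B3LYP-D3(BJ)/def2-SVP in the gas phase by 4.1 kcal/mol, from 39.0 kcal/mol to 43.1 kcal/mol. The loss of more substituted bridge path is favoured over the loss of less substituted bridge path, of the paths computed.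

B: What do the two product sides look like?

A: For the separated molecules, the reaction energy in electronic energy between the separate, relaxed molecules of the two sides at ωB97M-V/def2-TZVP//B3LYP-D3(BJ)/def2-SVP in the gas phase on the loss of more substituted bridge path, 17.7 kcal/mol, is lower than that on the loss of less substituted bridge path, 19.4 kcal/mol.

B: Do the transition states differ in how far the breaking has gone?

A: On that, the two paths are about the same in the mean share of their change in bond order that the two breaking bonds have made, the charge on C1, the charge on C6 and the synchronicity, all at the transition state.

B: Then turn to the departing carbons. What charges do they carry?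

A: On the path that releases acetylene, the computed saddle point has -0.21 e on C4 at the transition state of the loss of less substituted bridge path and -0.21 e on C5. On the path that releases the alkyne, the departing pair has -0.11 e on C3 at the transition state of the loss of more substituted bridge path and -0.01 e on C2.

B: And the barriers with the functional used for the geometries?

A: There, the barrier in electronic energy above the reactant at its lowest located minimum at B3LYP-D3(BJ)/def2-SVP in the gas phase on the loss of less substituted bridge path, 39.9 kcal/mol, is higher than that on the loss of more substituted bridge path, 32.6 kcal/mol.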